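In `C[C:2](C)([NH:7][OH:1])[CH3:9]` the quaternary carbon C2 bears two spectator methyl groups, the methyl carbon C9 and the nitrogen N7, which in turn bears the hydroxy oxygen O1. The step `C[C:2](C)([NH:7][OH:1])[CH3:9]>>C[C:2](C)([OH:1])[NH:7][CH3:9]` exchanges two neighbours: C9-N7 forms and C2-O1 forms, while C2-C9 breaks and N7-O1 breaks, the reacting atoms making a ring of four atoms at the transition state. The second member, `C[C:2](C)([NH:7][OH:1])[CH2:9]O`, has a hydroxy group in place of one hydrogen on C9. The change thus sits directly on the migrating carbon, an atom that gives up one bond and takes on another.

The forecaster pictured the migrating carbon as bridging its old and new partners and carrying a share of positive character. It reasoned that the lone pairs of a hydroxy oxygen on that carbon would donate into it, and that this donation should outweigh the inductive pull of the group. A contact of the hydroxy hydrogen with the departing oxygen was thought to add a secondary stabilisation, which the forecaster expected to be partly offset by a like contact already in the reactant. The hydroxy member was therefore expected to have the lower barrier.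

For all energies that come next, the level is ωB97M-V/def2-TZVP//B3LYP-D3(BJ)/def2-SVP in the gas phase and the energies are given in electronic energy, unless something else is named; a barrier is counted from the minimum at the reactant end of the path. On the order of the two members, the blind forecast that the hydroxy member would have the lower barrier holds: the barrier in electronic energy above the minimum at the reactant end of the path at ωB97M-V/def2-TZVP//B3LYP-D3(BJ)/def2-SVP in the gas phase for the hydrogen member, 89.1 kcal/mol, is higher than that for the hydroxy member, 86.2 kcal/mol. The computed difference is stated directly: the barrier in electronic energy above the minimum at the reactant end of the path at ωB97M-V/def2-TZVP//B3LYP-D3(BJ)/def2-SVP in the gas phase of the hydroxy member lies 2.9 kcal/mol below that of the hydrogen member. The blind forecast of 3.0 kcal/mol for the gap by which the hydroxy member would lie below the other, both barriers taken in electronic energy above the minimum at the reactant end of the path at ωB97M-V/def2-TZVP//B3LYP-D3(BJ)/def2-SVP in the gas phase, came out 0.1 kcal/mol too large, which counts as a hit.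

The substituted carbon is one end of C2-C9. For this bond the optimised structures show that C2-C9 at the transition state of the hydrogen member, 2.17 Å, is shorter than that bond at the transition state of the hydroxy member, 2.25 Å. As to how far bonds have changed, bond orders are Wiberg bond orders in the IAO basis, at B3LYP-D3(BJ)/def2-SVP. In the calculation C2-C9 has covered 69% of the way to its product bond order at the transition state of the hydrogen member, and C2-C9 has covered 74% of the way to its product bond order at the transition state of the hydroxy member. The other bond at C2 is C2-O1, where C2-O1 at the transition state of the hydrogen member, 2.15 Å, is shorter than that bond at the transition state of the hydroxy member, 2.25 Å. At the nitrogen-oxygen bond N7-O1 at the transition state of the hydrogen member, 2.03 Å, is shorter than that bond at the transition state of the hydroxy member, 2.07 Å. For the remaining quantities, the two members are about the same in the C9-N7 distance, the share of its change in bond order that C9-N7 has made, the share of its change in bond order that C2-O1 has made and the share of its change in bond order that N7-O1 has made, all at the transition state.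

Within each member the four bonds can be set against one another. In the parent, C2-C9 and N7-O1 are about equally far along at the transition state of the hydrogen member, and at the transition state of the hydrogen member, C2-C9 is further along than C9-N7. Likewise at the transition state of the hydroxy member, C2-C9 and N7-O1 are about equally far along, and at the transition state of the hydroxy member, C2-O1 is less advanced than C2-C9. On the position along the path, the transition state is central in both members. At the product end, the reaction energy in electronic energy between the minima at the two ends of the path at ωB97M-V/def2-TZVP//B3LYP-D3(BJ)/def2-SVP in the gas phase for the hydrogen member, -29.0 kcal/mol, is higher than that for the hydroxy member, -33.7 kcal/mol.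

Which distance at the transition state goes with the barrier in this pair?

In this pair the lower barrier in electronic energy above the minimum at the reactant end of the path at ωB97M-V/def2-TZVP//B3LYP-D3(BJ)/def2-SVP in the gas phase goes with the longer C2-C9 distance at the transition state.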